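`C=[N:13][NH:12]C.N/[CH:10]=[CH:2]\O>>C=[N:13][CH:2](O)[CH:10](N)[NH:12]C` is the first reaction, and `[H]/[N:14]=[CH:7]/[C:6]1(N)O[C:8]1(C)C.[H][H]>>C[CH:8](C)O/[C:6](N)=[CH:7]/[NH2:14]` is the second. Between the hydrazone adding across the amino enol and hydrogen opening the epoxide, how wide is the gap between the two barriers in electronic energy, and how wide is it in free energy?

I take the first reaction and read its left side atom by atom. `C=[N:13][NH:12]C` is a hydrazone of formaldehyde. A methylene carbon is double-bonded to N13, N13 is single-bonded to N12, and N12 bears a hydrogen and a methyl group. Its partner is `N/[CH:10]=[CH:2]\O`, an alkene with a group on each end. C2 bears a hydroxyl group and C10 bears an amino group, and C2 and C10 are joined by the double bond.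

Now I commit to the changes. N12-N13 breaks. N12-C10 forms. N13-C2 forms. C2-C10 drops to a single bond. That makes two bonds formed, one broken and one reduced in order. The reacting atoms N12, N13, C2 and C10 form a ring of four atoms at the transition state.

I read the right side next: `C=[N:13][CH:2](O)[CH:10](N)[NH:12]C`. The methylene carbon is still double-bonded to N13. N13 now bears C2. C2 bears the hydroxyl group and C10 bears the amino group. N12 keeps its methyl group and its hydrogen, and it now sits on C10. Each of these two carbons ends with two heteroatoms on it. The nitrogen-nitrogen link is gone, and so is the alkene. What is new is an open chain in which two carbons stand between the two former hydrazone nitrogens.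

Now the second reaction, read the same way. `[H]/[N:14]=[CH:7]/[C:6]1(N)O[C:8]1(C)C` is an epoxide. Its three-membered ring is made of C6, C8 and an oxygen. C8 bears two methyl groups. C6 bears an amino group and a side chain, and that side chain is C7, double-bonded to N14. This is an imine, and its nitrogen carries a hydrogen. The partner is `[H][H]`, the hydrogen molecule, with atoms Ha and Hb.

I list the changes. Ha-Hb breaks. C8-Ha forms. N14-Hb forms. C8-C6 breaks. N14-C7 drops to a single bond. C6-C7 rises to a double bond. I check which ring bond goes: it is the carbon-carbon side of the epoxide, and the oxygen keeps both of its carbons. The reacting atoms Ha, Hb, N14, C7, C6 and C8 form a ring of six atoms at the transition state.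

The right side is `C[CH:8](C)O/[C:6](N)=[CH:7]/[NH2:14]`. C8 now bears two methyl groups, Ha and the oxygen, which makes an isopropyl group. That oxygen links it to C6 as an ether. C6 keeps its amino group and is double-bonded to C7. C7 bears N14, and N14 is now an amino group with Hb on it. The ring is gone and the imine is gone. What is new is an alkene with an amino group on each end and an ether oxygen on one of them.

I set the two drawings next to each other. Each product is an open chain, and each reaction has an amino group on a carbon at the changing bonds. Two bonds form in each. The first reaction breaks one bond and the second reaction breaks two. The first reaction uses up an alkene, and the second reaction makes one. The second reaction opens a drawn ring, and the first reaction has none to open.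

Reading the two lists of changing bonds once more, I note that one or more of the bonds that form or break in the second reaction end at a hydrogen atom, in the first reaction none does; both start from two molecules and end as one; the two are paired because their electronic barriers lie within 5.0 kcal/mol, their heavy atoms within three, they share no molecule and are not of one class.

I keep both drawings in view: a nitrogen-nitrogen bond split across an alkene, and a three-membered ring opened by hydrogen.

Each barrier is counted from the separated molecules; all stand at ωB97M-V/def2-TZVP on geometries from B3LYP-D3(BJ)/def2-SVP in the gas phase. Zero-point and thermal terms come from a frequency calculation at B3LYP-D3(BJ)/def2-SVP, at 298.15 K.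

From electronic energy to free energy, the first reaction's barrier in kcal/mol reads 59.0 (electronic energy), 58.6 (zero-point energy added), 57.8 (enthalpy), 71.3 (free energy, harmonic, 1 atm), 69.5 (free energy, low modes after Grimme, 1 M).

The barrier of the second reaction, kind by kind, in kcal/mol: 62.4 (electronic energy), 64.5 (with zero-point energy), 62.3 (enthalpy), 72.0 (free energy, harmonic, 1 atm), 70.0 (free energy, low modes after Grimme, 1 M).

From 1 atm to 1 M both free-energy barriers fall by 1.9 kcal/mol at 298.15 K (RT ln 24.46): in each reaction two molecules become one saddle point. What is left of the last step once the standard state is set aside, +0.1 in the first reaction and -0.1 kcal/mol in the second, is the low modes' treatment after Grimme.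

In electronic energy the second reaction's barrier is the higher by 3.4 kcal/mol; in free energy (low modes after Grimme, 1 M) the two lie within 1.0 kcal/mol of each other: the gap has closed to within that mark. Zero-point energy gives -2.5, the step to enthalpy +1.4, the step to free energy +3.8 and the last step +0.2 kcal/mol to the first reaction's barrier less the second's: in sum +2.9 kcal/mol, from -3.4 kcal/mol in electronic energy to -0.5 kcal/mol in free energy (low modes after Grimme, 1 M); a plus raises the first reaction's barrier against the second's. Of the four steps the step to free energy moves the gap most; among pairs of this kind (a hydrogen at the changing bonds in one reaction alone; both from two molecules to one) chosen as this one is, computed alike, in which one step leads at all, it is that step in 42 of every 100; the step to free energy and zero-point energy pull against each other. Going from enthalpy to free energy (harmonic, 1 atm) moves the first reaction's barrier by +13.5 and the second reaction's by +9.7 kcal/mol: the first reaction's step is the higher by 3.8 kcal/mol. Of the first reaction's step of +13.5 kcal/mol from enthalpy to free energy (harmonic, 1 atm), translation gives +10.8, rotation +5.8, the vibrations -3.1 kcal/mol. Of the second reaction's step of +9.7 kcal/mol from enthalpy to free energy (harmonic, 1 atm), translation gives +8.3, rotation +0.9, the vibrations +0.5 kcal/mol. The gap between the two steps comes from the motion of whole molecules (translation and rotation), 7.4 kcal/mol; 3.6 kcal/mol of it is taken back by the vibrations; in 82 of 100 pairs of this kind in which this step leads the larger of the two differences comes from the motion of whole molecules. In this pair the two zero-point steps stand the other way round; in 67 of 100 pairs of this kind the zero-point step is the lower where a hydrogen is among the atoms whose bonds form or break; this share is counted over all pairs of the kind, and asks only which zero-point step is the lower.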